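How high is the climb that opens this small ring? I start with the drawing: `CC(=O)OC[C:9]1=[CH:8][N:4](C(C)=O)[CH2:2]1>>CC(=O)OC[C:9](/[CH:8]=[N:4]/C(C)=O)=[CH2:2]`. The step drawn here, read from left to right, is a ring opening of N-acyl-2-azetines to N-acyl-1-azadienes.

I take the reactant apart. It has a four-membered ring. Going round it, I meet N4, C2, C9 and C8. C8 and C9 share the double bond. N4 carries an acetyl group. C2 is a plain methylene. C9 carries a side chain, a methylene joined to the oxygen of an ester group.

Now the product, an open chain. I compare it with the ring, bond by bond. N4-C2 breaks. No bond forms in the drawing. N4-C8 rises to a double bond. C9-C2 rises to a double bond. C8-C9 drops to a single bond. The acetyl group and the ester group look the same on both sides.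

That leaves me with three questions. How far has N4-C2 stretched at the saddle point? How far have the other ring bonds come by then? Does N4 pick up electrons as it lets go of C2?

I start with the geometry. The saddle point itself has a single imaginary frequency of 582i cm-1. The breaking bond begins with N4-C2 measuring 1.48 Å at the reactant end of the path, and the calculation then has N4-C2 measuring 2.08 Å at the transition state.

To judge progress I need my terms: by bond order is meant the Wiberg bond order in the IAO basis, by charge the IAO charge, at B3LYP-D3(BJ)/def2-SVP. The saddle point holds a bond order of 0.53 for N4-C2 at the transition state, and N4-C2 has made 49% of its change in bond order. The other three ring bonds show a bond order of 1.41 for N4-C8, a bond order of 1.30 for C9-C2 and a bond order of 1.46 for C8-C9.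

Is this point nearer the ring or the chain? This is a central transition state, and along the path the bonds change in one stage.

Next, the electrons. I compare each end of the breaking bond with itself. The nitrogen end has a charge of -0.16 e on N4 at the reactant end of the path, then a charge of -0.26 e on N4 at the transition state. The carbon end has a charge of -0.12 e on C2 at the reactant end of the path, then a charge of -0.09 e on C2 at the transition state.

I am ready for my opening question, and I fix the convention here: the level is ωB97M-V/def2-TZVP//B3LYP-D3(BJ)/def2-SVP in the gas phase, the energies are given in electronic energy and a barrier is counted from the reactant at its lowest located minimum, unless something else is named. Opening the ring takes a barrier of 37.0 kcal/mol above the reactant at its lowest located minimum, in electronic energy at ωB97M-V/def2-TZVP//B3LYP-D3(BJ)/def2-SVP in the gas phase.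

Does a continuum of acetonitrile around the molecule change that picture? Going from the gas phase to the SMD (solvation model based on density) continuum model of acetonitrile at B3LYP-D3(BJ)/def2-SVP, in electronic energy, moves the barrier, counted from the reactant at its lowest located minimum, by 0.3 kcal/mol: the two values count as about the same.

One thing is still open: where does the step end? The chain lies at the close of the path, with a reaction energy that comes to -11.6 kcal/mol between the reactant and the product, each at its lowest located minimum, in electronic energy at ωB97M-V/def2-TZVP//B3LYP-D3(BJ)/def2-SVP in the gas phase.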